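In `C[C@@H:3]([O:7][CH:5]=[CH2:8])[C:2]#[C:1]c1ccoc1>>C[CH:3]=[C:2]=[C:1](c1ccoc1)[CH2:8][CH:5]=[O:7]`, a methyl group and a hydrogen sit on C3, and a furan ring sits on C1. O7 links C3 to the vinyl unit of C5 and C8, whose end C8 is an unsubstituted methylene.

The step drawn here, read from left to right, is a propargyl Claisen-type [3,3]-sigmatropic rearrangement to an allene.

In the computed transition state, the group on the carbon losing its bond to oxygen is pseudo-axial: seen along the breaking bond, it lies nearer than that carbon's hydrogen to the carbon beyond the oxygen; the pseudo-equatorial arrangement was not computed, so this barrier is that of the pseudo-axial arrangement alone and is not shown to be the reaction's lowest.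

In the drawing, the new bond C8-C1 forms and O7-C3 breaks. C5-O7 rises to a double bond and C8-C5 drops to a single bond. C2-C1 drops to a double bond and C3-C2 rises to a double bond, and the allene of C1, C2 and C3 results. The atoms O7, C3, C2, C1, C8 and C5 make up the ring of six atoms at the transition state.

From these structures the forecaster reasoned that the forming carbon-carbon bond would repay the lost carbon-oxygen bond only in part at the transition state. It reasoned that the methyl group should ease the partial positive character developing on C3. The furan ring on C1 was expected to delocalize the electron density developing in the alkyne fragment. The unsubstituted C8 was expected to add no cost to closing the new bond. The forecaster concluded that the barrier would lie slightly below that of simple ethers.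

For the overall energy, the exchange of a carbon-oxygen single bond and a carbon-carbon double bond for a carbon-carbon single bond and a carbonyl double bond should be strongly favourable. The forecaster expected the conversion of the conjugated alkyne into an allene to cost a good deal of that gain. It thought that conjugation with the furan ring and the methyl group at the far end of the allene would recover some stability. The forecaster concluded that the step would run moderately downhill.

Unless something else is named, an energy here is an electronic energy at ωB97M-V/def2-TZVP on geometries from B3LYP-D3(BJ)/def2-SVP in the gas phase, and a barrier is counted from the reactant at its lowest located minimum.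

The calculation assigns this step a barrier of 34.1 kcal/mol in electronic energy above the reactant at its lowest located minimum at ωB97M-V/def2-TZVP//B3LYP-D3(BJ)/def2-SVP in the gas phase.

The blind forecast of 29.0 kcal/mol for the barrier in electronic energy above the reactant at its lowest located minimum at ωB97M-V/def2-TZVP//B3LYP-D3(BJ)/def2-SVP in the gas phase came out 5.1 kcal/mol too low.

The path itself begins at a minimum of its own, and counting from there yields a barrier of 32.2 kcal/mol in electronic energy above the minimum at the reactant end of the path at ωB97M-V/def2-TZVP//B3LYP-D3(BJ)/def2-SVP in the gas phase.

Turning to the level of theory, keeping the structures of the saddle point and of the minima on both sides as B3LYP-D3(BJ)/def2-SVP gave them, the barrier in electronic energy above the reactant at its lowest located minimum in the gas phase is 28.3 kcal/mol at B3LYP-D3(BJ)/def2-SVP, 35.8 kcal/mol at M06-2X/def2-TZVP, 30.9 kcal/mol at PBE0-D3(BJ)/def2-SVP, 35.4 kcal/mol at ωB97X-D/def2-SVP and 34.1 kcal/mol at ωB97M-V/def2-TZVP.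

Taken one at a time, in electronic energy in the gas phase, the change from B3LYP-D3(BJ)/def2-SVP to PBE0-D3(BJ)/def2-SVP//B3LYP-D3(BJ)/def2-SVP raises the barrier, counted from the reactant at its lowest located minimum, by 2.6 kcal/mol.

Likewise, in electronic energy in the gas phase, the change from B3LYP-D3(BJ)/def2-SVP to ωB97X-D/def2-SVP//B3LYP-D3(BJ)/def2-SVP raises the barrier, counted from the reactant at its lowest located minimum, by 7.1 kcal/mol.

For the third comparison, in electronic energy in the gas phase, the change from B3LYP-D3(BJ)/def2-SVP to M06-2X/def2-TZVP//B3LYP-D3(BJ)/def2-SVP raises the barrier, counted from the reactant at its lowest located minimum, by 7.5 kcal/mol.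

The step ends with a reaction energy of -17.8 kcal/mol in electronic energy between the separate, relaxed molecules of the two sides at ωB97M-V/def2-TZVP//B3LYP-D3(BJ)/def2-SVP in the gas phase.

The blind forecast of -13.0 kcal/mol for the reaction energy in electronic energy between the separate, relaxed molecules of the two sides at ωB97M-V/def2-TZVP//B3LYP-D3(BJ)/def2-SVP in the gas phase came out 4.8 kcal/mol too high.

The path has a reaction energy of -18.6 kcal/mol in electronic energy between the minima at the two ends of the path at ωB97M-V/def2-TZVP//B3LYP-D3(BJ)/def2-SVP in the gas phase.

The geometry's own functional gives a reaction energy of -19.7 kcal/mol in electronic energy between the minima at the two ends of the path at B3LYP-D3(BJ)/def2-SVP in the gas phase.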